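Let us begin at the reactant end of the path, before any bond has started to change. Here is the step as drawn: `C[C@]1(S(C)(=O)=O)C[C@H:5]2[CH:6]=[N:4][C@@H:3]1[N:7]=[N:8]2>>C[C@]1(S(C)(=O)=O)C[CH:5]=[CH:6][N:4]=[CH:3]1.[N:8]#[N:7]`. As drawn, from left to right, this step is a retro-Diels-Alder loss of dinitrogen from the bicyclic adduct of an azine and an alkene.

What do you have in front of you? The reactant, `C[C@]1(S(C)(=O)=O)C[C@H:5]2[CH:6]=[N:4][C@@H:3]1[N:7]=[N:8]2`, is a bicycle with two bridgehead carbons, C3 and C5, joined by three bridges of two atoms each. Any two of these bridges make a six-membered ring. Take the bridges one at a time. One is the nitrogen pair N7 and N8, joined by a double bond, with N7 bound to C3 and N8 bound to C5. Another is C6 and N4, also joined by a double bond, with N4 bound to C3 and C6 bound to C5. The remaining bridge holds two carbons: a methylene group on C5 and, on C3, a carbon that bears a methyl group and a methylsulfonyl group.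

What sits at the reacting atoms? C3, C5 and C6 each carry one hydrogen, and N4 carries none. The methyl and methylsulfonyl groups stand one atom away from C3, on its neighbour in the ring. On the other side, C5 has the methylene group as its neighbour.

Which bonds have to go? The nitrogen pair leaves, so both bonds that tie it to the bridgeheads must break: C5-N8 breaks and N7-C3 breaks. Two bonds break in this step, and none forms. What becomes of the nitrogen pair? N8-N7 rises to a triple bond, and you have dinitrogen, `N#N`.

And the rest of the bicycle? What remains is one six-membered ring, `C[C@@]1(S(C)(=O)=O)[CH:3]=[N:4][CH:6]=[CH:5]C1`. Inside it, C5-C6 rises to a double bond, C3-N4 rises to a double bond, and N4-C6 drops to a single bond. Walk round the ring and you meet C3, N4, C6, C5, the methylene group and the carbon with the methyl and methylsulfonyl groups, which is bound to C3 again. Those two groups stay on their carbon throughout.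

You now know which atoms take part. How much energy separates the two ends of the path, and how far along it does the saddle point stand?

At B3LYP-D3(BJ)/def2-SVP in the gas phase: electronic energies, counted from the minimum at the reactant end of the path; a bond's progress is the share made of its change in Wiberg bond order between the path's two ends. This step's barrier is 6.0 kcal/mol and its reaction energy -36.3 kcal/mol. The saddle point has C5-N8 at 1.83 Å (bond order 0.58) and N7-C3 at 1.79 Å (bond order 0.60). There the two breaking bonds have come 36% of their way on the mean; in its class, 376 steps computed alike, the median is 39% and eight of ten lie between 36% and 42%: this step lies at the lower edge of that span, within a point of its end. Up to a reaction energy of -35.3 kcal/mol, their median, these steps make up the more downhill half, with saddle points at a median of 38%; the other half at 39%: within a point of each other: in this class the two halves do not part; this step is of the more downhill half. Over 167 classes computed alike the classes' saddle points lie at a median of 26% in the most downhill third of the classes, by their median reaction energies (-107.9 kcal/mol to -35.0 kcal/mol), of 39% in the middle third and of 51% in the third at the uphill end (-7.8 kcal/mol to +38.4 kcal/mol); this step's class, at -35.3 kcal/mol, stands in the first third; for related steps textbooks know this direction, the more downhill the earlier the saddle point, as the Hammond postulate. A next step of this step's class has 3 points to allow for around the class's median: eight of ten or more of its steps keep within that.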